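`[H]/[N:6]=[CH:3]\O.C1[C:5](=[NH:7])[CH2:1]1`

At the saddle point the reacting atoms C1, C3, N6, H7, N7 and C5 form a ring of six atoms, and every bond that changes lies in it. The two partners are `[H]/N=C\O`, labelled `[H]/[N:6]=[CH:3]\O`, and `N=C1CC1`, labelled `C1[C:5](=[NH:7])[CH2:1]1`. In the second molecule C5 is a member of a three-membered carbon ring and carries the imine nitrogen N7, which holds H7. C1 is a methylene carbon of that ring. In the other molecule C3 is doubly bonded to N6 and bears a hydroxyl group.

Reading toward the product `[N:7]#[C:5]C[CH2:1][CH:3]([NH2:6])O`, C3-C1 forms and N6-H7 forms. C1-C5 breaks, so the small ring opens into a chain. N7-H7 breaks, and N7 ends as the nitrogen of a cyano group on C5. C3-N6 drops to a single bond, and N6 becomes an amino nitrogen. The whole step is `[H]/[N:6]=[CH:3]\O.C1[C:5](=[NH:7])[CH2:1]1>>O[CH:3]([NH2:6])[CH2:1]C[C:5]#[N:7]`.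

The saddle point and the minima on both sides of it were optimised at B3LYP-D3(BJ)/def2-SVP in the gas phase; each of the other levels is a single point on those structures. How high is the barrier at the level of the optimisation? What do the other levels give for the same step? How much of the number belongs to the dispersion term?

On the convention, what follows is electronic energy at B3LYP-D3(BJ)/def2-SVP in the gas phase wherever nothing else is named, with each barrier counted from the separated molecules. According to the calculation, keeping the structures of the saddle point and of the minima on both sides as B3LYP-D3(BJ)/def2-SVP gave them, the barrier in electronic energy above the separated molecules in the gas phase is 28.6 kcal/mol at B3LYP-D3(BJ)/def2-SVP, 33.3 kcal/mol at B3LYP/def2-SVP and 35.2 kcal/mol at M06-2X/def2-TZVP.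

Next comes the dispersion term: at B3LYP-D3(BJ)/def2-SVP, in electronic energy, the D3(BJ) dispersion term lowers the barrier, counted from the separated molecules, by 4.7 kcal/mol. For the remaining level the calculation gives a shift of its own: set against B3LYP-D3(BJ)/def2-SVP, M06-2X/def2-TZVP//B3LYP-D3(BJ)/def2-SVP raises the barrier, counted from the separated molecules, by 6.6 kcal/mol, both in electronic energy in the gas phase.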